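`CS[C:5](=[S:6])[O:8][c:9]1ccc(-c2ccccc2Cl)cc1`

C9-S6 has to be made and C9-O8 has to be broken in this step: `CS[C:5](=[S:6])[O:8][c:9]1ccc(-c2ccccc2Cl)cc1>>CS[C:5]([S:6][c:9]1ccc(-c2ccccc2Cl)cc1)=[O:8]`. The step drawn here, read from left to right, is a 1,3 shift of an aryl group from oxygen to sulfur in O-aryl thiono compounds.

Read the left side atom by atom. C9 is a carbon of a benzene ring, and it is joined to O8. The carbon across the ring from C9 carries a second benzene ring, and that ring has a chlorine on the carbon next to the link between the two rings. O8 is joined to C5, C5 is joined to S6 by a double bond, and C5 also carries a methylsulfanyl group. On the right side the aryl group stands on S6, and C5 keeps its methylsulfanyl group. S6 has no bond to C9 on the left, and O8 has no bond to C9 on the right. The drawing also moves the double bond: O8-C5 rises to a double bond and C5-S6 drops to a single bond. Both sides carry the same atoms; only the attachment of the aryl group and the place of the double bond differ. C5 stays bonded to both O8 and S6 on both sides.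

For the path, the level is B3LYP-D3(BJ)/def2-SVP in the gas phase, the energies are given in electronic energy and a barrier is counted from the minimum at the reactant end of the path, unless something else is named. The bond orders are of Wiberg's kind, in the IAO basis. Along the path the bonds change in one stage.

Where does the transition state lie? The transition state comes at 48% of the stretch of the path in which the bonds change.

Judged by the bond orders of C9-S6 and C9-O8, is it early, central or late? Early or late is judged here by the bond orders: on average the two forming and breaking bonds have come 53% of their way at the transition state (early under 40%, late over 60%), which makes it central; the place on the way, in per cent of the stretch, is a second measure.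

The atom to look at next is C9, joined in the drawings to O8 on one side and to S6 on the other. Once 49% of the stretch of the path in which the bonds change lies behind, the electronic energy at B3LYP-D3(BJ)/def2-SVP in the gas phase has come to 40.1 kcal/mol above the minimum at the reactant end of the path; C9-S6 measures 2.30 Å (bond order 0.54), C9-O8 measures 1.88 Å (0.40).

How high does the path climb to this transition state? The calculation finds a barrier of 40.1 kcal/mol at B3LYP-D3(BJ)/def2-SVP in the gas phase, in electronic energy, above the minimum at the reactant end of the path. Beside it stands a barrier of 41.5 kcal/mol at ωB97M-V/def2-TZVP//B3LYP-D3(BJ)/def2-SVP in the gas phase, in electronic energy, above the minimum at the reactant end of the path.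

How do S6 and O8 stand around C9 at the close of the stretch? Once 100% of the stretch of the path in which the bonds change lies behind, the electronic energy at B3LYP-D3(BJ)/def2-SVP in the gas phase has come to 10.7 kcal/mol above the minimum at the reactant end of the path; C9-S6 measures 1.96 Å (bond order 0.95), C9-O8 measures 2.30 Å (0.03). The point at 100% of that stretch is not the path's end: its energy stands 24.1 kcal/mol above the minimum at the product end of the path. For the step as a whole the calculation finds a -13.4 kcal/mol reaction energy at B3LYP-D3(BJ)/def2-SVP in the gas phase, in electronic energy, between the minima at the two ends of the path.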